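Exam question: for the step `C[C-:5](C)[N+:2]#[C:8]c1ccc(F)cc1.C[N:7]=[CH2:9]>>C[C:5]1(C)[N:2]=[C:8](c2ccc(F)cc2)[CH2:9][N:7]1C`, which bonds change, where on the path does the transition state lie, and how high is the barrier?

At the reactant end of the path there are two molecules. One of them, `C[C-:5](C)[N+:2]#[C:8]c1ccc(F)cc1`, offers a chain of three atoms: C5 carries two methyl groups and is drawn with a minus sign, N2 stands in the middle and is drawn with a plus sign, and C8 is triply bonded to N2 and bears the fluorinated phenyl ring. The other, `C[N:7]=[CH2:9]`, has a methyl group on N7, and N7 is joined by a double bond to C9, a methylene end.

The molecule on the right of the arrow holds a five-membered ring. Its atoms can be read off the labels: N2 lies between C5 and C8, and N7 lies between C5 and C9. Comparing the two sides, two bonds form. C8-C9 joins the carbon bearing the aryl ring to the methylene end, and C5-N7 joins the carbon with the two methyl groups to the nitrogen of the other molecule. Each new bond links one molecule to the other. C9-N7 drops to a single bond, and N2-C8 drops from a triple to a double bond. C8 keeps its aryl ring, C5 keeps both methyl groups, and N7 keeps its methyl group.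

The step drawn here, read from left to right, is a 1,3-dipolar cycloaddition of a nitrile ylide to an imine.

The setting, unless another is named: electronic energy, B3LYP-D3(BJ)/def2-SVP, the gas phase, with a barrier measured from the complex of the two partners. Charges are IAO charges and bond orders are Wiberg bond orders in the IAO basis.

The atoms to watch are C8 with C9 and C5 with N7: once 2% of the stretch of the path in which the bonds change lies behind, the electronic energy at B3LYP-D3(BJ)/def2-SVP in the gas phase has come to 3.2 kcal/mol above the complex of the two partners; C8-C9 measures 2.67 Å (bond order 0.10), C5-N7 measures 2.85 Å (0.05).

Where does the transition state lie? The transition state comes at 40% of the stretch of the path in which the bonds change.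

What separates C8 from C9 and C5 from N7 at that saddle point? Once 40% of the stretch of the path in which the bonds change lies behind, the electronic energy at B3LYP-D3(BJ)/def2-SVP in the gas phase has come to 5.5 kcal/mol above the complex of the two partners; C8-C9 measures 2.28 Å (bond order 0.30), C5-N7 measures 2.48 Å (0.17).

How high is the climb to the transition state? The calculation finds a 5.5 kcal/mol barrier in electronic energy above the complex of the two partners at B3LYP-D3(BJ)/def2-SVP in the gas phase. Beside it stands a 7.2 kcal/mol barrier in electronic energy above the complex of the two partners at ωB97M-V/def2-TZVP//B3LYP-D3(BJ)/def2-SVP in the gas phase.

How far have the two forming bonds come at the transition state? Early or late is judged here by the bond orders: on average the two forming bonds have come 23% of their way at the transition state (early under 40%, late over 60%), which makes it early; the place on the way, in per cent of the stretch, is a second measure. The path runs in one stage.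

The same two pairs, C8 with C9 and C5 with N7, are the atoms to watch again: once 100% of the stretch of the path in which the bonds change lies behind, the electronic energy at B3LYP-D3(BJ)/def2-SVP in the gas phase has come to 43.1 kcal/mol below the complex of the two partners; C8-C9 measures 1.60 Å (bond order 0.96), C5-N7 measures 1.64 Å (0.89). At 100% of that stretch the path is not yet at its end: the energy there lies 15.0 kcal/mol above the minimum at the product end of the path. The calculation gives a reaction energy that comes to -58.1 kcal/mol in electronic energy between the minima at the two ends of the path at B3LYP-D3(BJ)/def2-SVP in the gas phase.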